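Let us put the step on the board: `C[C:4]#[N+:2][N-:7]/[C:9](C)=[C:5](/CC#N)[CH3:1]>>C/[CH:4]=[N:2]/[N:7]=[C:9](/C)[C:5](CC#N)=[CH2:1]`. Look first at what sits on the reacting atoms. C4 carries a methyl group and is triply bonded to N2, which bears the formal positive charge; N7, beside it, bears the formal negative charge. N7 is bonded to C9, which carries its own methyl group and a double bond to C5. C5 carries a cyanomethyl group and also C1, a methyl carbon, and H1 is one of the hydrogens on C1.

Now read across to the product. H1-C4 forms and H1-C1 breaks. C1-C5 rises to a double bond, C9-N7 rises to a double bond, and C5-C9 drops to a single bond. N2-C4, drawn triple on the left, is drawn double on the right, and both formal charges are gone.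

The step drawn here, read from left to right, is a [1,6] shift of hydrogen from a methyl group, cis to the dipole on the far carbon of the vinyl group, to the nitrile carbon of an N-vinyl nitrile imine, giving an azine. This shift is one of two rival steps of this nitrile imine, and this calculation does not show it to beat the other, ring closure to a 4H-pyrazole.

The questions for the board are plain. How high is the saddle point above the reactant? And which number do we mean when we say "the barrier"?

We need a convention: here the level is ωB97M-V/def2-TZVP//B3LYP-D3(BJ)/def2-SVP in the gas phase, energies are told in electronic energy and a barrier is measured from the reactant at its lowest located minimum, save where something else is named. Our starting number is a barrier of 24.5 kcal/mol in electronic energy above the reactant at its lowest located minimum at ωB97M-V/def2-TZVP//B3LYP-D3(BJ)/def2-SVP in the gas phase.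

We walk through the kinds of energy, one term at a time, beginning with the vibrational zero point. On the board that is a barrier of 22.0 kcal/mol in electronic energy with zero-point energy above the reactant at its lowest located minimum at ωB97M-V/def2-TZVP//B3LYP-D3(BJ)/def2-SVP in the gas phase.

The enthalpy of activation is the heat content of the saddle point minus that of the reactant, with the thermal energy of motion at the chosen temperature counted in. For this step we write down a barrier of 20.9 kcal/mol in enthalpy above the reactant at its lowest located minimum at ωB97M-V/def2-TZVP//B3LYP-D3(BJ)/def2-SVP in the gas phase.

Free energy is the next column. With every mode harmonic, the calculation arrives at a barrier of 24.8 kcal/mol in free energy (harmonic, 1 atm) above the reactant at its lowest located minimum at ωB97M-V/def2-TZVP//B3LYP-D3(BJ)/def2-SVP in the gas phase. Next the low modes get their own treatment, and the board carries a barrier of 23.7 kcal/mol in free energy (low modes after Grimme, 1 atm) above the reactant at its lowest located minimum at ωB97M-V/def2-TZVP//B3LYP-D3(BJ)/def2-SVP in the gas phase.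

What of the standard state? The harmonic treatment at the other standard state comes to a barrier of 24.8 kcal/mol in free energy (harmonic, 1 M) above the reactant at its lowest located minimum at ωB97M-V/def2-TZVP//B3LYP-D3(BJ)/def2-SVP in the gas phase. The low-mode treatment at that standard state comes to a barrier of 23.7 kcal/mol in free energy (low modes after Grimme, 1 M) above the reactant at its lowest located minimum at ωB97M-V/def2-TZVP//B3LYP-D3(BJ)/def2-SVP in the gas phase.

Where does the step lead?

The path has a reaction energy of -21.5 kcal/mol in electronic energy between the minima at the two ends of the path at B3LYP-D3(BJ)/def2-SVP in the gas phase.

It also has a reaction energy of -27.0 kcal/mol in electronic energy between the minima at the two ends of the path at ωB97M-V/def2-TZVP//B3LYP-D3(BJ)/def2-SVP in the gas phase.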